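Which bonds change in the step `C[C:8](=[CH2:6])[C:2](C#N)=[N+:4]=[N-:3]>>C[C:8]1=[C:2](C#N)[N:4]=[N:3][CH2:6]1`, and how high is its barrier? The reactant carries a methyl group and a methylene end on C8, while the neighbouring C2 bears a cyano group and the diazo unit, with N4 positive and the terminal N3 negative as drawn. The step drawn here, read from left to right, is a 1,5-electrocyclisation of a vinyldiazo compound to a 3H-pyrazole. The reacting atoms are C6, the methylene carbon, and N3, which stand at the two ends of the open chain C6, C8, C2, N4, N3. The new bond C6-N3 forms between them. C6-C8 and C2-N4 drop to single bonds, and C8-C2 rises to a double bond. The product holds a five-membered ring, and its nitrogen atoms carry no formal charge. The two barriers told here count from the reactant at its lowest located minimum; in this class one molecule passes through the saddle point; all at B3LYP-D3(BJ)/def2-SVP in the gas phase, the geometries and harmonic frequencies too. The zero-point energy is the vibrational energy left at absolute zero; the saddle point's share less the starting point's is added to the electronic barrier. In electronic energy the barrier is 24.3 kcal/mol, with zero-point energy 23.3 kcal/mol: this step's correction comes to -1.0 kcal/mol. 74 of this class's steps give a median correction of -1.0 kcal/mol; their middle four fifths span -1.2 kcal/mol to -0.8 kcal/mol; the step told here lies inside that range. An estimate for a further step of the class: its electronic barrier with 1.0 kcal/mol taken off, give or take 0.2 kcal/mol; at least four counted steps in five bear that out. Checked on this step itself: 23.3 kcal/mol from the rule, 23.3 kcal/mol from the calculation, a distance of 0.0 kcal/mol, inside the margin.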